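`C#C[c:6]1c[nH][n:5][cH:9]1`

Student: How high is the barrier for opening this ethynyl pyrazole, and how much does the number move when the level of theory changes?

Tutor: Start with the bonds. C6-H9 forms, C9-H9 breaks, and C6-C9 breaks. The reactant is `C#C[c:6]1c[nH][n:5][cH:9]1`, a five-membered ring in which C9 sits between N5 and C6 and carries H9, while C6 carries the ethynyl group. The product is `C#C/[CH:6]=C/N[N+:5]#[C-:9]`, an open chain. There the former H9 stands on C6, and C9 is a terminal carbon with a formal negative charge, attached only to N5, which has a formal positive charge. So the hydrogen passes from C9 to its neighbour C6 in the same step in which the link between these two carbons is lost. At the saddle point the reacting atoms C6, C9 and H9 form a ring of three atoms.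

The structures leave open what you asked. How high is the climb? Does it depend on the functional and the basis set?

A word on bookkeeping: unless something else is named, an energy here is an electronic energy at B3LYP-D3(BJ)/def2-SVP in the gas phase, and a barrier is counted from the minimum at the reactant end of the path. The saddle point and the minima on both sides of it were optimised at that level, and every other level is a single point on those geometries.

For the geometry's own level the calculation gives a barrier of 98.2 kcal/mol in electronic energy above the minimum at the reactant end of the path at B3LYP-D3(BJ)/def2-SVP in the gas phase. Between the two ends it gives a reaction energy of 57.9 kcal/mol in electronic energy between the minima at the two ends of the path at B3LYP-D3(BJ)/def2-SVP in the gas phase.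

Now take the same functional and basis set with the dispersion correction left off. The calculation then gives a barrier of 98.4 kcal/mol in electronic energy above the minimum at the reactant end of the path at B3LYP/def2-SVP//B3LYP-D3(BJ)/def2-SVP in the gas phase. As for the shift, going from B3LYP-D3(BJ)/def2-SVP to B3LYP/def2-SVP//B3LYP-D3(BJ)/def2-SVP, in electronic energy in the gas phase, moves the barrier, counted from the minimum at the reactant end of the path, by 0.2 kcal/mol, which counts as about the same. Alongside this stands a reaction energy of 57.6 kcal/mol in electronic energy between the minima at the two ends of the path at B3LYP/def2-SVP//B3LYP-D3(BJ)/def2-SVP in the gas phase.

Next comes the other functional, with the other basis set. Here the calculation gives a barrier of 103.9 kcal/mol in electronic energy above the minimum at the reactant end of the path at M06-2X/def2-TZVP//B3LYP-D3(BJ)/def2-SVP in the gas phase, and between the ends a reaction energy of 56.5 kcal/mol in electronic energy between the minima at the two ends of the path at M06-2X/def2-TZVP//B3LYP-D3(BJ)/def2-SVP in the gas phase. Against the geometry's own level, going from B3LYP-D3(BJ)/def2-SVP to M06-2X/def2-TZVP//B3LYP-D3(BJ)/def2-SVP, in electronic energy in the gas phase, raises the barrier, counted from the minimum at the reactant end of the path, by 5.7 kcal/mol.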